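Look at the ring before anything else. In `CC[C:5]1(CC)[N:4]=[N:9][CH2:6][S:3]1` the five ring atoms are S3, C5, N4, N9 and C6. C5 carries two ethyl groups and sits between S3 and N4, while C6 is a plain methylene between S3 and N9. The two nitrogens are joined by a double bond, and sulfur is bonded to both carbons. Now write the step out: `CC[C:5]1(CC)[N:4]=[N:9][CH2:6][S:3]1>>CC[C-:5](CC)[S+:3]=[CH2:6].[N:4]#[N:9]`. As drawn, from left to right, this step is a loss of dinitrogen from a 2,5-dihydro-1,3,4-thiadiazole to a reactive thiocarbonyl ylide, which goes on to a thiirane in the Barton-Kellogg olefination.

What changes? C6-N9 breaks and N4-C5 breaks. The two nitrogens leave as `N#N`, and C5, S3 and C6 remain in `[CH2:6]=[S+:3][C-:5](CC)CC`, drawn with a negative charge on C5 and a positive charge on S3.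

What would you estimate for the climb from the drawing alone? The forecaster reasoned that two lost single bonds would cost energy. It thought the growing triple bond would repay part of that cost at the saddle point. It also thought the delocalisation emerging across sulfur would repay another part.

And where should the step end? The forecaster judged that the triple bond would roughly outweigh the two carbon-nitrogen bonds lost. It pictured the ylide as a high-energy, charge-separated species with few sources of stabilisation beyond its two alkyl groups and sulfur. It concluded that the products would end below the reactant.

Time to count, and you need a convention first. Barriers are counted from the reactant at its lowest located minimum; unless something else is named they are given in electronic energy, in the gas phase, at ωB97M-V/def2-TZVP//B3LYP-D3(BJ)/def2-SVP. How high is the climb, then? The calculation arrives at a 32.9 kcal/mol barrier in electronic energy above the reactant at its lowest located minimum at ωB97M-V/def2-TZVP//B3LYP-D3(BJ)/def2-SVP in the gas phase. The blind forecast of 25.0 kcal/mol for the barrier in electronic energy above the reactant at its lowest located minimum at ωB97M-V/def2-TZVP//B3LYP-D3(BJ)/def2-SVP in the gas phase came out 7.9 kcal/mol too low.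

Now ask where the count starts. The minimum at the reactant end of the path is a starting point of its own. From that point you read a 32.3 kcal/mol barrier in electronic energy above the minimum at the reactant end of the path at ωB97M-V/def2-TZVP//B3LYP-D3(BJ)/def2-SVP in the gas phase.

Keep the structures as they are and change the level: what happens to the barrier? With the saddle point and the minima on both sides kept as optimised at B3LYP-D3(BJ)/def2-SVP, the barrier in electronic energy above the reactant at its lowest located minimum in the gas phase comes to 30.2 kcal/mol at B3LYP-D3(BJ)/def2-SVP, 30.2 kcal/mol at B3LYP/6-31G(d), 35.8 kcal/mol at M06-2X/6-31G(d), 38.4 kcal/mol at ωB97X-D/def2-SVP and 32.9 kcal/mol at ωB97M-V/def2-TZVP. Take three of these levels in turn, each against the level of the geometry. First, set against B3LYP-D3(BJ)/def2-SVP, B3LYP/6-31G(d)//B3LYP-D3(BJ)/def2-SVP moves the barrier, counted from the reactant at its lowest located minimum, by 0.0 kcal/mol, which counts as about the same, both in electronic energy in the gas phase. Next, set against B3LYP-D3(BJ)/def2-SVP, M06-2X/6-31G(d)//B3LYP-D3(BJ)/def2-SVP raises the barrier, counted from the reactant at its lowest located minimum, by 5.6 kcal/mol, both in electronic energy in the gas phase. Then, set against B3LYP-D3(BJ)/def2-SVP, ωB97X-D/def2-SVP//B3LYP-D3(BJ)/def2-SVP raises the barrier, counted from the reactant at its lowest located minimum, by 8.2 kcal/mol, both in electronic energy in the gas phase.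

What does a surrounding continuum do? You have two solvents here, each with two models. For the first solvent, going from the gas phase to a conductor-like polarizable continuum model of toluene at B3LYP-D3(BJ)/def2-SVP, in electronic energy, moves the barrier, counted from the reactant at its lowest located minimum, by 0.5 kcal/mol, which counts as about the same, and going from the gas phase to the SMD (solvation model based on density) continuum model of toluene at B3LYP-D3(BJ)/def2-SVP, in electronic energy, raises the barrier, counted from the reactant at its lowest located minimum, by 1.7 kcal/mol. For the second solvent, going from the gas phase to a conductor-like polarizable continuum model of acetonitrile at B3LYP-D3(BJ)/def2-SVP, in electronic energy, moves the barrier, counted from the reactant at its lowest located minimum, by 0.8 kcal/mol, which counts as about the same, and going from the gas phase to the SMD (solvation model based on density) continuum model of acetonitrile at B3LYP-D3(BJ)/def2-SVP, in electronic energy, raises the barrier, counted from the reactant at its lowest located minimum, by 2.1 kcal/mol.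

Where does the step lead? The step has a reaction energy in electronic energy between the separate, relaxed molecules of the two sides at ωB97M-V/def2-TZVP//B3LYP-D3(BJ)/def2-SVP in the gas phase that comes to 8.7 kcal/mol. The blind forecast of -14.0 kcal/mol for the reaction energy in electronic energy between the separate, relaxed molecules of the two sides at ωB97M-V/def2-TZVP//B3LYP-D3(BJ)/def2-SVP in the gas phase came out 22.7 kcal/mol too low. The path closes with a reaction energy in electronic energy between the minima at the two ends of the path at ωB97M-V/def2-TZVP//B3LYP-D3(BJ)/def2-SVP in the gas phase that comes to 6.8 kcal/mol. The geometry's own level has a reaction energy in electronic energy between the minima at the two ends of the path at B3LYP-D3(BJ)/def2-SVP in the gas phase that comes to 11.0 kcal/mol.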